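Student: How high is the barrier for moving a methyl group from nitrogen to oxygen in this amine oxide, and how does the number depend on the level named beside it?

Tutor: Start with what the drawing shows. The reactant is `C=C(C)[N+:5](C)([O-:9])[CH3:2]`. The nitrogen N5 carries a formal positive charge and has four neighbours: the isopropenyl carbon, a spectator methyl group, the methyl carbon C2, and the oxygen O9, which carries the formal negative charge. C2 and O9 both sit on N5, with only that one atom between them. In the product `C=C(C)[N:5](C)[O:9][CH3:2]` the methyl carbon is attached to oxygen, N5 keeps three neighbours, and both formal charges are gone.

That tells you which bonds are involved. C2-N5 breaks and C2-O9 forms, while the nitrogen-oxygen bond is drawn single on both sides. The isopropenyl group and the other methyl group stay where they are.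

Now the questions that the drawing leaves open. How high is the climb to the saddle point? What does the dispersion term do to it? What comes out when other levels are evaluated as single points on the saddle point and the minima on both sides?

To speak of energies we need a convention: the level is B3LYP-D3(BJ)/def2-SVP in the gas phase and the energies are given in electronic energy, unless something else is named; a barrier is counted from the minimum at the reactant end of the path. The structures were optimised at this level, and for the methyl shift it yields a 51.9 kcal/mol barrier in electronic energy above the minimum at the reactant end of the path at B3LYP-D3(BJ)/def2-SVP in the gas phase. The energy balance of the step is a -21.4 kcal/mol reaction energy in electronic energy between the minima at the two ends of the path at B3LYP-D3(BJ)/def2-SVP in the gas phase.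

Take next the level that has the same name apart from the dispersion term. There the calculation finds a 51.0 kcal/mol barrier in electronic energy above the minimum at the reactant end of the path at B3LYP/def2-SVP//B3LYP-D3(BJ)/def2-SVP in the gas phase. On the role of that term, at B3LYP-D3(BJ)/def2-SVP, in electronic energy, the D3(BJ) dispersion term moves the barrier, counted from the minimum at the reactant end of the path, by 0.9 kcal/mol, which counts as about the same. The balance between the two ends is then a -23.4 kcal/mol reaction energy in electronic energy between the minima at the two ends of the path at B3LYP/def2-SVP//B3LYP-D3(BJ)/def2-SVP in the gas phase.

The remaining level has a different name in both of its parts. Its single points lead to a 54.9 kcal/mol barrier in electronic energy above the minimum at the reactant end of the path at ωB97M-V/def2-TZVP//B3LYP-D3(BJ)/def2-SVP in the gas phase, and for the two ends to a -16.8 kcal/mol reaction energy in electronic energy between the minima at the two ends of the path at ωB97M-V/def2-TZVP//B3LYP-D3(BJ)/def2-SVP in the gas phase. Set against the geometry's own level, in electronic energy in the gas phase, the change from B3LYP-D3(BJ)/def2-SVP to ωB97M-V/def2-TZVP//B3LYP-D3(BJ)/def2-SVP raises the barrier, counted from the minimum at the reactant end of the path, by 3.0 kcal/mol.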